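`[Pd+:4](<-[OH:5][B-:3]1(OCCO1)[c:1]1ccc(cc1)F)([c:2]1[nH]nc2nc(nc(c21)O)[S@+](C)[O-])<-[P:6](C(C)(C)C)(C(C)(C)C)c1c(cccc1)-c1ccccc1>>[Pd:4](<-[OH:5][B:3]1OCCO1)([c:2]1c2c(n[nH]1)nc(nc2O)[S@@+]([O-])C)([c:1]1ccc(F)cc1)<-[P:6](C(C)(C)C)(C(C)(C)C)c1ccccc1-c1ccccc1`

Start at the fluorine. It sits on a benzene ring, and opposite it on that ring is C1, bonded to B3. B3 carries four groups: C1, O5, and two oxygens of a five-membered ring closed by two carbons. O5 also bears a hydrogen and gives both its electrons to Pd4. Pd4 holds C2 as well, a carbon in a five-membered ring with two neighbouring nitrogens. That ring is fused to a six-membered ring with two nitrogens, a hydroxy group and a methylsulfinyl group. The last arrow into Pd4 comes from P6. P6 belongs to biphenylyl di-tert-butylphosphine.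

The source of both energies and geometries is OrbMol v2, a neural network potential.

The group that travels is the fluorophenyl ring. The step is a transmetalation from boron to palladium. Pd4-C1 forms and C1-B3 breaks. In the end drawing, B3 holds three oxygens and has lost its negative charge, Pd4 has lost its positive charge, and O5 keeps both its bond to B3 and its arrow to Pd4. Only this step of the coupling was computed, starting from the bound boronate.

The drawing leaves several things open. How far is C1 from Pd4 before the step begins? What stands across the metal from C1 as it arrives? What happens to the oxygens around B3 as it loses C1? Does P6 hold its place on Pd4? And what does the climb cost?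

Take the metal side first. C1 already touches Pd4 at the start, though the drawing shows no bond between the two. Pd4-C1 passes from 2.33 Å in the first minimum to 2.13 Å at the saddle and to 2.02 Å in the second minimum. Around Pd4, C1 faces P6 and O5 faces C2 in the transition structure. The angle C1-Pd4-O5 reads 79° in the transition structure, against 69° in the first minimum and 85° in the second minimum.

Now follow the boron end. C1-B3 goes from 1.64 Å in the first minimum to 1.96 Å in the transition structure. B3-O5 passes from 1.57 Å in the first minimum to 1.47 Å at the saddle point and to 1.39 Å in the second minimum. In the first minimum the total of the angles between the oxygens at B3 is 325°, at the transition state 341°, in the second minimum 360°.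

The phosphorus arrow comes last. Pd4-P6 is 2.31 Å in the first minimum, 2.37 Å in the transition structure and 2.46 Å in the second minimum.

The potential imitates ωB97M-V with def2-TZVPD.

That leaves the energies. Gas-phase electronic energy is meant, counted from the starting minimum.

The step takes a climb of 8.7 kcal/mol to the saddle point.

The path was followed from one initial conformer.

Counted from the start, the final form is 5.9 kcal/mol lower. The profile also carries a return barrier of 14.6 kcal/mol.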